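Note to self, groups at the reacting atoms: in chloroketene `O=[C:5]=[CH:1]Cl`, C1 bears a chlorine and a hydrogen and is doubly bonded to C5, the ketene carbon that carries the terminal oxygen. In methyl isopropyl ketene `CC(C(C)C)=[C:7]=[O:9]`, C7 is the central carbon, doubly bonded to O9 on one side and on the other to a carbon bearing a methyl and an isopropyl group. The step as drawn: `O=[C:5]=[CH:1]Cl.CC(C(C)C)=[C:7]=[O:9]>>C/C(C(C)C)=[C:7]1/[C@H:1](Cl)[C:5](=O)[O:9]1`. As drawn, from left to right, this step is a [2+2] cycloaddition of two ketenes to a 4-alkylidene beta-lactone (the diketene type). Two bonds are new on the product side. C1-C7 forms between the chlorine-bearing carbon of one ketene and the central carbon of the other. C5-O9 forms between the carbonyl carbon of chloroketene and the oxygen of the second ketene. C1-C5 drops to a single bond, and C7-O9 drops to a single bond. No bond breaks as drawn. The product `C/C(C(C)C)=[C:7]1/[C@H:1](Cl)[C:5](=O)[O:9]1` contains one four-membered ring. In it, C1 is drawn as a stereocentre, C5 is the lactone carbonyl carbon, O9 is the ring oxygen, and C7 holds the exocyclic double bond of the alkylidene. One set of geometries, optimised at B3LYP-D3(BJ)/def2-SVP, serves both levels; a reaction energy is the difference between the separate, relaxed molecules of the two sides; electronic energies in the gas phase are used throughout. The reaction energy of this step is -35.3 kcal/mol at M06-2X/def2-TZVP, -37.2 kcal/mol at ωB97M-V/def2-TZVP; the shift is -1.9 kcal/mol. In this class, with 134 steps counted, the median shift is -1.9 kcal/mol, with eight of ten between -2.5 kcal/mol and -1.3 kcal/mol; this step, one of those counted, lies inside that span. Given a further step of the class, take 1.9 kcal/mol off the value at M06-2X/def2-TZVP, and the result estimates that step's reaction energy at ωB97M-V/def2-TZVP, usually to within 0.6 kcal/mol, that span's farthest reach from its median; it is the shift's spread that the margin measures: how near either level comes to the true value is another matter. On this step -35.3 kcal/mol less 1.9 kcal/mol gives -37.2 kcal/mol, which is the value computed at ωB97M-V/def2-TZVP to the tenth.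

How often such an estimate holds was counted on some computed cases of the class; for further cases it may hold less often.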